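`C[N+:2](=[CH2:3])[CH2-:8].C[CH:1]=[CH2:6]>>C[N:2]1[CH2:3][CH2:6][C@@H:1](C)[CH2:8]1`

`C[N+:2](=[CH2:3])[CH2-:8].COC(=O)O[CH:1]=[CH2:6]>>COC(=O)O[C@@H:1]1[CH2:8][N:2](C)[CH2:3][CH2:6]1`

The two reactions shown share their class: either one, taken from left to right as drawn, is a 1,3-dipolar cycloaddition of an azomethine ylide to an alkene.

The left-hand side of both reactions holds the same azomethine ylide, `[CH2:3]=[N+:2]([CH2-:8])C`: N2 carries a methyl group and stands between C3 and C8, with a formal positive charge on N2 and a formal negative charge on C8. Beside it stands the alkene `[CH2:6]=[CH:1]C` in the methyl member and the alkene `[CH2:6]=[CH:1]OC(=O)OC` in the methoxycarbonyloxy member. In each alkene, C1 and C6 share the double bond, and C6 is a terminal methylene carbon. The right-hand side of each reaction is a single molecule, `C[C@@H:1]1[CH2:6][CH2:3][N:2](C)[CH2:8]1` for the methyl member and `COC(=O)O[C@H:1]1[CH2:6][CH2:3][N:2](C)[CH2:8]1` for the methoxycarbonyloxy member, with a five-membered ring of N2, C3, C6, C1 and C8. Two bonds form in both reactions, the new bonds C3-C6 and C8-C1. C3-N2 drops to a single bond, C6-C1 drops to a single bond, and the formal charges are gone. The one group changed sits on C1, an atom whose bonds change, on both sides of the reaction: a methyl group in the methyl member and, in the methoxycarbonyloxy member, a methoxycarbonyloxy group joined to C1 through an oxygen atom.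

Gas phase and electronic energy are common to the four reaction energies; the same structures, those optimised at B3LYP-D3(BJ)/def2-SVP, are used at both levels; either member's reaction energy is a difference between the separate, relaxed molecules of the two sides: right-hand side less left-hand side; lower means more negative or less positive, and a lower member is named only where the two differ by more than 1.0 kcal/mol.

For the reaction energy at B3LYP-D3(BJ)/def2-SVP the calculation returns -69.1 kcal/mol for the methyl member and -70.7 kcal/mol for the methoxycarbonyloxy member; the two differ by 1.6 kcal/mol, with the methoxycarbonyloxy member the lower.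

Taken at B3LYP-D3(BJ)/def2-TZVP, the reaction energy is -61.8 kcal/mol in the methyl member's case and -63.8 kcal/mol in the methoxycarbonyloxy member's: a difference of 2.0 kcal/mol, and the methoxycarbonyloxy member lies lower.

The methoxycarbonyloxy member's reaction energy less the methyl member's equals the energy of an exchange on paper, in which the methoxycarbonyloxy member's reaction runs forwards and the methyl member's backwards.

The step from B3LYP-D3(BJ)/def2-SVP to B3LYP-D3(BJ)/def2-TZVP changes the reaction energy of the methyl member by +7.3 kcal/mol and that of the methoxycarbonyloxy member by +6.9 kcal/mol: the difference goes from -1.6 kcal/mol to -2.0 kcal/mol, a change of 0.4 kcal/mol.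

The count for this class covers 603 pairs built from 487 reactions: a reaction energy shifts by 6.9 kcal/mol in the median, a difference by 0.5 kcal/mol (sizes only); eight in ten differences change by 1.1 kcal/mol at most; 488 pairs can be ranked at B3LYP-D3(BJ)/def2-SVP, and at B3LYP-D3(BJ)/def2-TZVP the ranking is unchanged in 441, reversed in none and lost, as too close, in 47; this pair was itself counted for the class.

If a further pair from the class is to be judged, no correction is applied: the difference at B3LYP-D3(BJ)/def2-SVP is taken over at B3LYP-D3(BJ)/def2-TZVP, and eight times out of ten that misses by 1.1 kcal/mol or less; of the 488 ranked pairs the ranking survives in 441; a difference changes by 0.5 kcal/mol in the median, a reaction energy on its own shifts by 6.9 kcal/mol: at least twice as much; agreement between the two settings is counted; the accuracy of either level is a separate matter.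

This pair: a change of 0.4 kcal/mol in the difference, within the 1.1 kcal/mol that covers eight pairs in ten; at B3LYP-D3(BJ)/def2-SVP as at B3LYP-D3(BJ)/def2-TZVP, the lower reaction energy belongs to the methoxycarbonyloxy member.

How often such an estimate holds was counted on some computed cases of the class; for further cases it may hold less often.

On the same geometries the more reliable ωB97M-V/def2-TZVP gives reaction energies of -73.4 kcal/mol for the methyl member and -75.8 kcal/mol for the methoxycarbonyloxy member.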